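`c1cc(C[S:5][O:9][CH2:7][C:1]#[CH:4])ccn1`

The bond that has to be made is C4-S5 and the bond that has to be broken is C7-O9, in the reaction `c1cc(C[S:5][O:9][CH2:7][C:1]#[CH:4])ccn1>>c1cc(C[S@@:5]([CH:4]=[C:1]=[CH2:7])=[O:9])ccn1`. The step drawn here, read from left to right, is a [2,3]-sigmatropic rearrangement of a propargylic sulfenate to an allenyl sulfoxide. In the reactant `[CH:4]#[C:1][CH2:7][O:9][S:5]Cc1ccncc1` a chain leaves the pyridine ring at the carbon opposite the ring nitrogen: a methylene group there carries S5, S5 is singly bonded to O9, O9 to the methylene carbon C7, and C7 to C1, which is joined by a triple bond to the terminal carbon C4. C4 bears one hydrogen and C7 bears two. S5 has two substituents as drawn, the pyridylmethyl group and O9, and no atom of the molecule carries a formal charge. Along the chain C4 and S5 stand four bonds apart, with C1, C7 and O9 between them. At the saddle point the reacting atoms S5, O9, C7, C1 and C4 form a ring of five atoms. No bond of the pyridine ring or of its methylene group stands among those that change. The product `[CH2:7]=[C:1]=[CH:4][S@@:5](=[O:9])Cc1ccncc1` carries the remaining changes: C1-C7 rises to a double bond and the triple bond C4-C1 becomes a double bond, which leaves an allene with C1 at its centre, C4 bearing one hydrogen and S5, and C7 as a terminal methylene group. O9-S5 rises to a double bond, and S5, now a sulfoxide sulfur, bears O9, C4 and the pyridylmethyl group, drawn with one defined configuration. The geometries come from B3LYP-D3(BJ)/def2-SVP; the barriers, electronic energies in the gas phase, count from the reactant at its lowest located minimum. At M06-2X/def2-TZVP this step's barrier is 25.5 kcal/mol, at ωB97M-V/def2-TZVP 23.9 kcal/mol: a move by -1.6 kcal/mol. Over 42 steps of the class, computed alike, that change has a median of -1.7 kcal/mol; its middle eight tenths run from -2.4 kcal/mol to -1.3 kcal/mol: this step lies inside that span. In eight of ten or more of these steps the class's median, added to the barrier at M06-2X/def2-TZVP, gave the barrier at ωB97M-V/def2-TZVP to within 0.7 kcal/mol: on a next step of the class computed alike allow for that much. This step's own sum, 23.8 kcal/mol, misses its barrier at ωB97M-V/def2-TZVP by 0.1 kcal/mol: within the allowance; taken as it is, the barrier at M06-2X/def2-TZVP misses that at ωB97M-V/def2-TZVP by 1.6 kcal/mol; this step is one of the 42 steps counted.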